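The groups on and next to the reacting atoms can be read straight off the drawing: `C[N+:10](=[CH2:8])[CH-:6]/[CH:3]=[C:9](/c1ccccc1Cl)[CH3:1]>>C[N:10]([CH3:8])/[CH:6]=[CH:3]\[C:9](c1ccccc1Cl)=[CH2:1]`. As drawn, from left to right, this step is a [1,6] shift of hydrogen from a methyl group, cis to the dipole on the far carbon of the vinyl group, to the methylene end of a vinyl azomethine ylide, giving an N-methyl-1-aminodiene. The left side, `[CH2:8]=[N+:10](C)[CH-:6]/[CH:3]=[C:9](\[CH3:1])c1ccccc1Cl`, is one overall neutral molecule with two formal charges on neighbouring atoms: plus on N10 and minus on C6. The right side, `[CH2:1]=[C:9](/[CH:3]=[CH:6]\[N:10](C)[CH3:8])c1ccccc1Cl`, is a neutral molecule with neither charge. On the left, C1 is the methyl carbon holding H1, and it stands on C9, which also bears an ortho-chlorophenyl group with its chlorine on the ring carbon beside the point of attachment. At the other end of the molecule, C8 is the methylene carbon double-bonded to N10, and N10 also bears a methyl group. The chain from C1 to C8 runs through C9, C3, C6 and N10, which makes six atoms with both ends counted. The new bond on the product side is H1-C8, and it turns C8 into a second methyl group on N10. The bond that is gone is H1-C1, and C1 ends up as a terminal methylene carbon. C1-C9 rises to a double bond, while C9-C3 drops to a single bond. C3-C6 rises to a double bond, while N10-C8 drops to a single bond. On the new C3-C6 double bond, N10 and C9 stand cis as drawn. A single level serves throughout, B3LYP-D3(BJ)/def2-SVP in the gas phase, for geometries and harmonic frequencies too; both reaction energies are differences between the reactant and the product, each at its lowest located minimum, product side less reactant side; the class is one in which one molecule becomes another. A correction of +0.7 kcal/mol leads from this step's reaction energy of -18.9 kcal/mol in electronic energy to -18.2 kcal/mol with zero-point energy. The correction is a change in zero-point energy, the energy that every vibration keeps even at absolute zero: no molecule is gained or lost here, so the correction reflects stiffer or softer vibrations, not more or fewer of them. Leaving the class aside and counting all 17,607 computed steps in which one molecule becomes another, none larger than 26 non-hydrogen atoms, 0.0 kcal/mol is the median correction, and from -0.9 kcal/mol to +1.9 kcal/mol lie four in five; for a step whose class is not counted, that gives the rule by the count of molecules: the electronic reaction energy as it stands, margin 1.9 kcal/mol. Narrowed to this class (127 counted steps) the median correction is +1.0 kcal/mol and four in five fall between +0.6 kcal/mol and +1.6 kcal/mol; the step told here stands inside that range. To estimate the reaction energy with zero-point energy of a further step of this class, add 1.0 kcal/mol to its electronic reaction energy and allow a margin of 0.6 kcal/mol (how far that range reaches from its median: at least four in five of the counted steps stay within that margin); what the margin covers is the correction's spread, not the error of a reaction energy; the class's margin, 0.6 kcal/mol, is more than half of its median correction's 1.0 kcal/mol: the class's rule tells the sign of the correction rather than its size. On this step the rule by the count of molecules adds nothing: -18.9 kcal/mol against -18.2 kcal/mol computed, 0.7 kcal/mol apart, inside the count's margin of 1.9 kcal/mol. With the class's median instead, -18.9 kcal/mol plus 1.0 kcal/mol makes -17.9 kcal/mol, 0.3 kcal/mol away from the computed -18.2 kcal/mol, inside the class's margin of 0.6 kcal/mol; the nearer estimate is the class's.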